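I start with what is drawn. `O=[N+]([O-])c1ccc([C:5]#[N+:3][O-:4])cc1` is a nitrile oxide on a nitrophenyl ring. C5 carries that ring and is bonded to N3. N3 has the formal positive charge and is bonded to O4. O4 is the end atom, with the formal negative charge. The other molecule is `C[C:2]#[C:6]Br`. Its triple bond joins C2 and C6. C2 carries a methyl group. C6 carries a bromine. Neither alkyne carbon has a hydrogen.

Now the fork. The chain has two ends, C5 and O4, and the alkyne offers two carbons. That allows two pairings. One I call the bromo-bearing carbon at oxygen path. There C5-C2 forms and O4-C6 forms, and the product is `C[c:2]1[c:5](-c2ccc([N+](=O)[O-])cc2)[n:3][o:4][c:6]1Br`. In that ring the bromine stands on C6 next to O4, and the methyl group stands on C2 next to C5. The other I call the bromo-bearing carbon at carbon path. There C5-C6 forms and O4-C2 forms, and the product is `C[c:2]1[o:4][n:3][c:5](-c2ccc([N+](=O)[O-])cc2)[c:6]1Br`. In that ring the bromine stands on C6 next to C5, and the methyl group stands on C2 next to O4. Both products are five-membered rings. The two groups simply trade places. What I want to know is how high each barrier stands.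

The forecaster reasoned that the larger bromine would sit best on the carbon bonding to oxygen, away from the aryl-bearing C5. The forecaster thought that C5 would seek the alkyne carbon richer in electron density. It reasoned that C2 would fill that role, being remote from the bromine. The forecaster judged that both arguments would point the same way. The forecaster expected that the bromo-bearing carbon at oxygen path would have the lower barrier, and it guessed a value for the gap.

Unless the sentence names something else, read every energy as electronic energy at ωB97M-V/def2-TZVP on geometries from B3LYP-D3(BJ)/def2-SVP in the gas phase and every barrier as measured from the separated molecules. On the two barriers, the blind forecast that the bromo-bearing carbon at oxygen path would have the lower barrier does not hold: the barrier in electronic energy above the separated molecules at ωB97M-V/def2-TZVP//B3LYP-D3(BJ)/def2-SVP in the gas phase on the bromo-bearing carbon at carbon path, 15.5 kcal/mol, is lower than that on the bromo-bearing carbon at oxygen path, 18.2 kcal/mol. The blind forecast of 1.5 kcal/mol for the gap by which the bromo-bearing carbon at oxygen path would lie below the other, both barriers taken in electronic energy above the separated molecules at ωB97M-V/def2-TZVP//B3LYP-D3(BJ)/def2-SVP in the gas phase, came out 4.2 kcal/mol too large.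

I fix the gap and move on. The barrier in electronic energy above the separated molecules at ωB97M-V/def2-TZVP//B3LYP-D3(BJ)/def2-SVP in the gas phase of the bromo-bearing carbon at oxygen path lies 2.7 kcal/mol above that of the bromo-bearing carbon at carbon path. The bromo-bearing carbon at carbon path is favoured over the bromo-bearing carbon at oxygen path, of the paths computed.

Now I go inside the two saddle points. I want the two new bonds of each path, length by length. By bond order is meant the Wiberg bond order in the IAO basis, at B3LYP-D3(BJ)/def2-SVP. On both paths the reacting atoms form a ring of five atoms at the transition state.

I take the C5-C2 pairing. The calculation has C5-C2 at 2.28 Å and O4-C6 at 2.31 Å at the transition state of the bromo-bearing carbon at oxygen path. That pair I check for progress. C5-C2 and O4-C6 are about equally far along at the transition state of the bromo-bearing carbon at oxygen path.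

Over to the C5-C6 pairing. Its saddle point has C5-C6 at 2.29 Å and O4-C2 at 2.32 Å at the transition state of the bromo-bearing carbon at carbon path.

Where does each saddle point sit along its path? The transition state is early in both paths. And how do the two compare in bond change? The two paths are about the same in the mean share of their change in bond order that the two forming bonds have made and the synchronicity, all at the transition state.

Now the products of the two paths. The reaction energy in electronic energy between the separate, relaxed molecules of the two sides at ωB97M-V/def2-TZVP//B3LYP-D3(BJ)/def2-SVP in the gas phase on the bromo-bearing carbon at carbon path, -88.6 kcal/mol, is lower than that on the bromo-bearing carbon at oxygen path, -85.9 kcal/mol.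

I check the gap at a second level. The barrier in electronic energy above the separated molecules at B3LYP-D3(BJ)/def2-SVP in the gas phase on the bromo-bearing carbon at oxygen path, 14.8 kcal/mol, is higher than that on the bromo-bearing carbon at carbon path, 11.7 kcal/mol.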